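I start with what the forecaster had. It saw the structures, the bonds that change, the level and the medium. It saw no number of the calculation. So I begin where it began, with the drawing. Here is the step: `COC[C:4](=[O:9])[CH:8]=[C:1]=[O:2].C[C:7]#[CH:5]>>COC[c:4]1[o:9][cH:5][c:7](C)[c:1](=[O:2])[cH:8]1`. As drawn, from left to right, this step is a [4+2] cycloaddition of an alpha-oxoketene with an alkyne to a 4H-pyran-4-one. Partner A is `COC[C:4](=[O:9])[CH:8]=[C:1]=[O:2]`, which bears C1, O2, C4, C8 and O9, and partner B is `[CH:5]#[C:7]C`, which bears C5 and C7.

I read the drawing atom by atom. C1 is double-bonded to C8 and to O2. C8 sits between C1 and C4. C4 bears O9 and the methoxymethyl group. C7 bears the methyl group, and C5 bears a hydrogen. Two bonds form, O9-C5 and C1-C7. The product is drawn with a six-membered ring. That much is certain from the structures alone.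

Now the forecaster's line of thought. The forecaster reasoned that the central ketene carbon C1 would be the electrophilic end of the four-atom unit. The forecaster thought, probably mistakenly, that C7 would be the more nucleophilic alkyne carbon, which in propyne is normally the terminal carbon, C5. It reasoned that bonding C7 to C1 would place developing positive character on C5, and that the lone pair of O9 would quench it. So it expected a short C1-C7 distance and a long O9-C5 distance at the saddle point. The forecaster expected an alkyne to be a sluggish partner. It expected a barrier from the complex between that of a barrierless ketene addition and that of a carbon-only closure of an unactivated pair. The forecaster concluded that the transition state would be central because one bond would be fairly advanced, the other barely begun and the exothermicity large.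

I commit to that as the starting position and turn to the calculation. The level is ωB97M-V/def2-TZVP//B3LYP-D3(BJ)/def2-SVP in the gas phase and the energies are given in electronic energy, unless something else is named; a barrier is counted from the complex of the two partners. The path has a single stage, and the saddle point has a single imaginary frequency of 430i cm-1.

What do the frontier orbitals look like? Partner A has the HOMO of partner A at -6.8 eV at B3LYP-D3(BJ)/def2-SVP and the LUMO of partner A at -1.6 eV at B3LYP-D3(BJ)/def2-SVP. Partner B has the HOMO of partner B at -7.3 eV at B3LYP-D3(BJ)/def2-SVP and the LUMO of partner B at 1.3 eV at B3LYP-D3(BJ)/def2-SVP. The gap from the HOMO of partner B to the LUMO of partner A at B3LYP-D3(BJ)/def2-SVP, 5.7 eV, is smaller than the gap from the HOMO of partner A to the LUMO of partner B at B3LYP-D3(BJ)/def2-SVP, 8.1 eV.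

What does the distortion cost? The electronic distortion energy of partner B at B3LYP-D3(BJ)/def2-SVP in the gas phase, 12.1 kcal/mol, is smaller than that of partner A, 19.4 kcal/mol. Set against that stands an electronic interaction energy of -12.6 kcal/mol between the two distorted partners at the transition state at B3LYP-D3(BJ)/def2-SVP in the gas phase.

I go to the whole step next. Its two ends are separated by a -51.5 kcal/mol reaction energy in electronic energy between the minima at the two ends of the path at ωB97M-V/def2-TZVP//B3LYP-D3(BJ)/def2-SVP in the gas phase.

Now the height of the saddle point. Keeping the structures of the saddle point and of the minima on both sides as B3LYP-D3(BJ)/def2-SVP gave them, the barrier in electronic energy above the complex of the two partners in the gas phase is 21.8 kcal/mol at B3LYP-D3(BJ)/def2-SVP, 28.5 kcal/mol at M06-2X/6-311+G(d,p), 26.0 kcal/mol at M06-2X/6-31G(d), 26.7 kcal/mol at ωB97X-D/def2-SVP and 28.4 kcal/mol at ωB97M-V/def2-TZVP. The blind forecast of 21.0 kcal/mol for the barrier in electronic energy above the complex of the two partners at ωB97M-V/def2-TZVP//B3LYP-D3(BJ)/def2-SVP in the gas phase lies 7.4 kcal/mol under the calculated value.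

I take the geometry next, one forming bond at a time. Start with C1-C7. The optimised structure has a C1-C7 distance of 2.16 Å at the transition state. The forecast of 2.05 Å for C1-C7 is 0.11 Å shorter than the calculated value and counts as a hit.

Over to O9-C5. The same structure shows an O9-C5 distance of 2.19 Å. The forecast of 2.55 Å for O9-C5 is 0.36 Å longer than the calculated value.

For scale, I look at the other end. There the path arrives at a C1-C7 distance of 1.48 Å at the product end of the path and an O9-C5 distance of 1.36 Å.

One more question remains, and it needs a convention. The bond orders are of Wiberg's kind, in the IAO basis and the charges are IAO charges, at B3LYP-D3(BJ)/def2-SVP. With that settled, how far have the bonds come? Around the chain of partner A the calculation has a C4-C8 bond order of 1.23 at the transition state, an O9-C4 bond order of 1.61 and a C8-C1 bond order of 1.45. The remaining two bonds on my list come in with a C5-C7 bond order of 2.48 and a C1-O2 bond order of 1.94.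

Now the two forming bonds. The bond order of O9-C5 at the transition state, 0.20, is smaller than that of C1-C7, 0.30. How is the stretching shared? C1-C7 makes up 75% of the stretching of the two forming bonds in the imaginary mode, and O9-C5 makes up 25% of the stretching of the two forming bonds in the imaginary mode. I put the progress beside that. O9-C5 stands at 17% of its change in bond order at the transition state, and C1-C7 stands at 29% of its change in bond order. On average the two forming bonds stand at 23% of their change in bond order. The blind forecast that the transition state would be central does not hold: this is an early transition state.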